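The hydrogen member is `[CH2:3]=[N+:2]=[N-:9].CC(C)N(C)[C:6]#[N:1]>>CC(C)N(C)[C:6]1=[N:1][N:9]=[N:2][CH2:3]1`, and the methyl member is `C[CH:3]=[N+:2]=[N-:9].CC(C)N(C)[C:6]#[N:1]>>CC(C)N(C)[C:6]1=[N:1][N:9]=[N:2][C@@H:3]1C`. As drawn, from left to right, either reaction is a 1,3-dipolar cycloaddition of a diazo compound to a cyano group.

One thing differs between the two: C3 carries two hydrogens in the hydrogen member, and in the methyl member a methyl group stands in place of one of them. That group sits directly on C3, an atom that gains a bond in the reaction. The diazo partner is diazomethane in the hydrogen member and diazoethane in the methyl member: a chain of C3, N2 and N9, drawn with a positive charge on N2 and a negative charge on N9. The other molecule is the same in both, a cyanamide: its cyano group, C6 triple-bonded to N1, is attached to an amine nitrogen that also bears a methyl group and an isopropyl group. Two bonds form, C3-C6 and N9-N1, and no bond breaks. C3-N2 drops to a single bond. C6-N1 drops to a double bond. The products are five-membered rings of C3, N2, N9, N1 and C6, with the formal charges gone and the amine nitrogen still on C6. C3 is a methylene carbon in the hydrogen member's product; in the methyl member's product it bears one hydrogen and the methyl group and is a stereocentre, drawn with one configuration.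

A gap is called only where it is larger than 1.0 kcal/mol; the level B3LYP-D3(BJ)/def2-SVP and the gas phase apply to every barrier here; the geometries come from B3LYP-D3(BJ)/def2-SVP for both kinds of energy, the harmonic frequencies from the same level; the two barriers have the same kind of zero: the separated molecules; the free energies are for 298.15 K, each molecule taken as an ideal gas at 1 atm; at the saddle point the two molecules move as one: of two molecules' translation and rotation only one molecule's is left, and the free energy counts that loss where the electronic energy does not. The hydrogen member comes to a barrier of 18.7 kcal/mol in electronic energy, the methyl member to one of 16.7 kcal/mol; between the two lies a gap of 2.0 kcal/mol, the methyl member being the lower. The barriers in free energy are 32.4 kcal/mol for the hydrogen member and 31.4 kcal/mol for the methyl member, a gap of 1.0 kcal/mol: too close to call. From electronic energy to free energy the hydrogen member's barrier moves by +13.7 kcal/mol and the methyl member's by +14.7 kcal/mol; the gap, the methyl member's barrier less the hydrogen member's, goes from -2.0 kcal/mol to -1.0 kcal/mol: a move of 1.0 kcal/mol. With 32 pairs of 31 reactions of this class counted, a single barrier moves by a median of 13.7 kcal/mol, the gap of a pair by a median of 0.7 kcal/mol, signs left aside; eight of ten gaps stay within 1.2 kcal/mol; 23 of the pairs have a gap that is called in electronic energy: in free energy the order is kept in 17 of these, turned round in none and too close to call in 6; this pair is one of those counted. Where a further pair of the class comes in, what the gap is in electronic energy serves as the estimate in free energy, and eight of ten stay within 1.2 kcal/mol of that; a barrier by itself moves by 13.7 kcal/mol in the median, at least twice as far as a gap (0.7 kcal/mol); these numbers are on the change of the kind of energy alone, not on how true the harmonic treatment is. Here the gap moves by 1.0 kcal/mol, which is within the allowance of 1.2 kcal/mol; the order of the two is called in electronic energy and too close to call in free energy.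

How often such an estimate holds was counted on some computed cases of the class; for further cases it may hold less often.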